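`O(c1cc(C)c(c([c:1]1)OC)C(O[C@@H]1[C@H](O[C@H]([C@@H]1OC(C)=O)n1ccc(=O)[nH]c1=O)CO)=O)C[CH:2]=[CH2:3]`

A: C1 is the ring carbon drawn as the radical centre, and it sits between the carbon bearing the methoxy group and the carbon bearing the allyl ether oxygen. That oxygen links through a methylene group to C2, the inner alkene carbon, and C3 is the terminal methylene. The step as drawn is `O(c1cc(C)c(c([c:1]1)OC)C(O[C@@H]1[C@H](O[C@H]([C@@H]1OC(C)=O)n1ccc(=O)[nH]c1=O)CO)=O)C[CH:2]=[CH2:3]>>c1c(=O)[nH]c(n(c1)[C@@H]1O[C@@H]([C@H]([C@H]1OC(C)=O)OC(=O)c1c(C)cc2OC[C@@H:2]([CH2:3])[c:1]2c1OC)CO)=O`.

B: Which bonds change?

A: C2-C1 forms, and C3-C2 becomes a single bond. As drawn, the step is a five-membered ring closure by an aryl radical onto an allyl group.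

B: What would one expect from these structures alone?

A: The forecaster reasoned that the aryl radical would be very reactive, with its unpaired electron in an orbital of substantial s character. It expected a strongly exothermic closure, since a weak pi bond would give way to a strong sigma bond. The forecaster concluded that the transition state should come early, with a long forming bond.

B: And the short tether?

A: The forecaster thought the tether would add slightly to the barrier and would slightly compress the forming bond.

B: What does the transition state look like?

A: The computed structure has a C2-C1 length of 2.26 Å in the transition state, and the new bond in the product has C2-C1 at 1.51 Å at the end of the path. The blind guess of 2.30 Å for C2-C1 in the transition state ended up 0.04 Å too long.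

B: And the alkene bond?

A: The calculation gives C3-C2 of length 1.32 Å in the path's first minimum, C3-C2 at 1.35 Å in the transition structure and C3-C2 at 1.48 Å at the end of the path.

B: How high does the barrier lie?

A: Barriers start from the reactant-side minimum, as gas-phase electronic energy. The source of energies and structures is a neural network potential named OrbMol v2. The computation returns a barrier of 3.4 kcal/mol. The blind guess of 5.5 kcal/mol for the barrier ended up 2.1 kcal/mol too high. The barrier rests on one initial conformer.

B: Where does the step finish in energy?

A: Next comes a reaction energy of -31.9 kcal/mol between the two end minima. The potential approximates ωB97M-V with def2-TZVPD.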